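Both reactions join a diene to the alkyne `O=[N+]([O-])[C:8]#[C:4]C(F)(F)F`, which bears a nitro group on C8 and a trifluoromethyl group on C4. In the methyl member the diene is `C[C:1]([CH:5]=[CH2:3])=[CH2:9]`, with a methyl group on C1; in the bromo member it is `Br[C:1]([CH:5]=[CH2:3])=[CH2:9]`, with bromine on C1. The whole change in the methyl member is drawn as `C[C:1]([CH:5]=[CH2:3])=[CH2:9].O=[N+]([O-])[C:8]#[C:4]C(F)(F)F>>C[C:1]1=[CH:5][CH2:3][C:4](C(F)(F)F)=[C:8]([N+](=O)[O-])[CH2:9]1`. Two bonds form, C3-C4 and C9-C8. C1 itself forms no new bond, and the varied group therefore stands on an atom next to C9, one of the two diene ends.

The forecaster reasoned that the flow of electron density from the diene into the alkyne would govern the barrier. The forecaster expected the methyl group to act as a mild donor that would bring the two partners closer in energy. It expected bromine to withdraw electrons and to leave its diene less nucleophilic. A small penalty from the size of bromine should also fall on the bromo member at the forming C9-C8 bond. The forecaster concluded that the methyl member would have the lower barrier, and it guessed a figure for the gap.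

The setting, unless another is named: electronic energy, ωB97M-V/def2-TZVP//B3LYP-D3(BJ)/def2-SVP, the gas phase, with a barrier measured from the separated molecules. On the order of the two members, the blind forecast that the methyl member would have the lower barrier holds: the barrier in electronic energy above the separated molecules at ωB97M-V/def2-TZVP//B3LYP-D3(BJ)/def2-SVP in the gas phase for the bromo member, 9.9 kcal/mol, is higher than that for the methyl member, 8.1 kcal/mol. For the size of the difference, the blind forecast of 2.0 kcal/mol for the gap by which the methyl member would lie below the other, both barriers taken in electronic energy above the separated molecules at ωB97M-V/def2-TZVP//B3LYP-D3(BJ)/def2-SVP in the gas phase, came out 0.2 kcal/mol too large, which counts as a hit. In the calculation, the barrier in electronic energy above the separated molecules at ωB97M-V/def2-TZVP//B3LYP-D3(BJ)/def2-SVP in the gas phase of the bromo member lies 1.8 kcal/mol above that of the methyl member.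

At each transition state the reacting atoms form a ring of six atoms. Bond orders are Wiberg bond orders in the IAO basis and charges are IAO charges, at B3LYP-D3(BJ)/def2-SVP. The varied group stands next to C9. The bond to ask about next is C9-C8, set beside C3-C4. At the transition state of the bromo member, C9-C8 and C3-C4 are about equally far along, and C3-C4 and C9-C8 are about equally far along at the transition state of the methyl member. On the position of the saddle point along the path, the transition state is early in both members. Comparing the pair, the two members are about the same in the mean share of their change in bond order that the two forming bonds have made, the charge on C3, the charge on C9, the charge on C4, the charge on C8 and the synchronicity, all at the transition state.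

The methyl member ends in `C[C:1]1=[CH:5][CH2:3][C:4](C(F)(F)F)=[C:8]([N+](=O)[O-])[CH2:9]1` and the bromo member in `O=[N+]([O-])[C:8]1=[C:4](C(F)(F)F)[CH2:3][CH:5]=[C:1](Br)[CH2:9]1`, each with a ring of six atoms. C1-C5 rises to a double bond, while C3-C5 and C1-C9 drop to single bonds and C4-C8 drops from a triple to a double bond. For the end of the step, the reaction energy in electronic energy between the separate, relaxed molecules of the two sides at ωB97M-V/def2-TZVP//B3LYP-D3(BJ)/def2-SVP in the gas phase for the methyl member, -87.3 kcal/mol, is lower than that for the bromo member, -85.9 kcal/mol. Returning to the barriers, the barrier in electronic energy above the separated molecules at B3LYP-D3(BJ)/def2-SVP in the gas phase for the methyl member, 2.8 kcal/mol, is lower than that for the bromo member, 4.5 kcal/mol.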